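The first partner is `C/[C:8](C1OCCO1)=[S+:1]\[O-:9]`. Its carbon C8 carries a methyl group and a dioxolane ring, a five-membered ring with two oxygens, joined to C8 through the ring carbon that stands between those oxygens. C8 is double-bonded to S1. S1 carries the formal positive charge, and O9, bonded to S1, carries the formal negative charge. The second partner is `COC(=O)[CH:4]=[CH2:2]`, in which C4 carries the methyl ester group and C2 is a bare methylene end.

The reaction as drawn is `C/[C:8](C1OCCO1)=[S+:1]\[O-:9].COC(=O)[CH:4]=[CH2:2]>>COC(=O)[C@H:4]1[O:9][S:1][C@@:8](C)(C2OCCO2)[CH2:2]1`.

As drawn, from left to right, this step is a 1,3-dipolar cycloaddition of a sulfine (a thiocarbonyl oxide) to an alkene.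

Two bonds form, C8-C2 and O9-C4, and the drawn product holds a five-membered ring that runs through C4, O9, S1, C8 and C2. C8-S1 drops to a single bond, and C2-C4 drops to a single bond as well. S1 stays bonded to both C8 and O9, and the formal charges of the first partner are gone from the drawn product. The ester group stays on C4, right beside the new carbon-oxygen bond. The methyl group and the dioxolane ring stay on C8, right beside the new carbon-carbon bond. As drawn, the product has stereocentres at C4 and C8.

Two conventions apply from here on: energies are given in electronic energy at B3LYP-D3(BJ)/def2-SVP in the gas phase, unless something else is named, and a barrier is counted from the complex of the two partners. Also, charges are IAO charges and bond orders are Wiberg bond orders in the IAO basis. The distances to read are those of C8-C2 and O9-C4. At 1% of the stretch of the path in which the bonds change the electronic energy at B3LYP-D3(BJ)/def2-SVP in the gas phase is 9.0 kcal/mol above the complex of the two partners, with C8-C2 at 2.72 Å (bond order 0.06), O9-C4 at 2.66 Å (0.04).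

Where does the transition state lie?

The transition state comes at 45% of the stretch of the path in which the bonds change.

How far have the bond changes come there?

Judged by how far the bond changes have come, the transition state is early.

How high is the transition state?

The calculation has a barrier in electronic energy above the complex of the two partners at B3LYP-D3(BJ)/def2-SVP in the gas phase that comes to 19.3 kcal/mol. Beside it stands a barrier in electronic energy above the complex of the two partners at ωB97M-V/def2-TZVP//B3LYP-D3(BJ)/def2-SVP in the gas phase that comes to 26.9 kcal/mol.

How many stages does the path have?

The path has a single stage.

Do the two new bonds change together, or one after the other?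

Along the path O9-C4 lags behind C8-C2. For the two bonds in turn, C8-C2 reaches half of its change at 47% of the stretch of the path in which the bonds change, and O9-C4 reaches half of its change at 66% of that stretch.

Turn again to the atom pairs C8 and C2, O9 and C4. At 73% of the stretch of the path in which the bonds change the electronic energy at B3LYP-D3(BJ)/def2-SVP in the gas phase is 6.0 kcal/mol above the complex of the two partners, with C8-C2 at 1.70 Å (bond order 0.87), O9-C4 at 1.97 Å (0.58).

The point at 73% of that stretch is not the path's end: its energy stands 36.2 kcal/mol above the minimum at the product end of the path. The calculation has a reaction energy of -30.2 kcal/mol in electronic energy between the minima at the two ends of the path at B3LYP-D3(BJ)/def2-SVP in the gas phase. The def2-SVP basis is too small for the bonds of oxidised sulfur. With the geometries unchanged, a better level, ωB97M-V/def2-TZVP, gives this step a reaction energy of -27.0 kcal/mol.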